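In `C[CH:7]=[CH2:9].C[CH2:6][CH:4]=O>>C[C@@H:7]([CH2:9][CH:4]=O)[CH2:6]C`, which bonds have to be made and broken, and how high is the barrier of that step?

Two bonds have to be made and one has to be broken: C6-C7 forms, C4-C9 forms, C6-C4 breaks, and C7-C9 drops to a single bond. This step is classed by the bonds that change in it: two carbon-carbon bonds form, a carbon-carbon bond breaks and a carbon-carbon double bond becomes a single bond; the other members are steps that start from two molecules, taken from a public data set and computed anew, that share this pattern. The class takes in which changing bonds share an atom and leaves out all else in a structure; in size the members go up to 10 non-hydrogen atoms.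

Take the two molecules one at a time. The first is propene, `[CH2:9]=[CH:7]C`. Its C7 is the inner alkene carbon, bearing one hydrogen and a methyl group, and its C9 is the methylene end, bearing two hydrogens. The second is propanal, `C[CH2:6][CH:4]=O`. Its C4 is the aldehyde carbon, bearing the oxygen and one hydrogen, and its C6 is the neighbouring carbon, bearing two hydrogens and a methyl group. Each molecule brings three carbon atoms, and the product has six. At the saddle point, the reacting atoms C4, C6, C7 and C9 form a ring of four atoms. In the product, `C[CH2:6][C@@H:7](C)[CH2:9][CH:4]=O`, C7 bears a hydrogen, its methyl group, the ethyl group joined through C6, and C9. C9 bears two hydrogens and now links C7 to the aldehyde carbon C4. With four different groups on it, C7 is a stereocentre, and the drawing gives it one configuration.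

Both barriers count from the separated molecules, at B3LYP-D3(BJ)/def2-SVP, with geometries and harmonic frequencies of that level, as ideal gases at 298.15 K and 1 atm each; in this class two molecules meet at the saddle point. From electronic to Gibbs free energy a barrier adds three changes: zero-point energy, thermal enthalpy, and entropy times minus the temperature. This step has an electronic barrier of 65.0 kcal/mol; in free energy it stands at 78.2 kcal/mol: a correction of +13.2 kcal/mol. +13.0 kcal/mol is the entropy term by itself: where two molecules moved and turned freely, one unit does so at the saddle point, and the rest has become vibration. Counted over 186 of the class's steps, the correction has a median of +13.8 kcal/mol; the middle four fifths reach from +12.2 kcal/mol to +15.2 kcal/mol; the step told here lies inside that range. On a further step of the class add 13.8 kcal/mol to the electronic barrier and keep a margin of 1.6 kcal/mol: that held in at least four of five counted steps. 65.0 kcal/mol plus 13.8 kcal/mol makes 78.8 kcal/mol; computed: 78.2 kcal/mol; the gap, 0.6 kcal/mol, lies inside the margin.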